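`O=[S:2]1(=O)[CH2:10][CH:1]=[CH:3][C:9](Br)=[CH:5][CH2:8]1`

The bonds that have to go are C10-S2 and C8-S2, the two links that hold sulfur in the ring of `O=[S:2]1(=O)[CH2:10][CH:1]=[CH:3][C:9](Br)=[CH:5][CH2:8]1>>O=[S:2]=O.Br/[C:9](=[CH:3]/[CH:1]=[CH2:10])[CH:5]=[CH2:8]`. No pair of atoms that starts apart ends up bonded. The ring of the reactant has seven atoms: S2, which carries two oxygens, and the six carbons C10, C1, C3, C9, C5 and C8, with bromine on C9. Along the carbons the drawn bonds change as well. C10-C1, C3-C9 and C5-C8 each rises to a double bond, while C1-C3 and C9-C5 each drops to a single bond. S2 departs with its oxygens as sulfur dioxide, and the six carbons remain as an open chain with bromine still on C9.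

The step drawn here, read from left to right, is a cheletropic loss of sulfur dioxide from a 2,7-dihydrothiepine 1,1-dioxide to a hexa-1,3,5-triene whose middle double bond is cis along the chain.

Three questions stand open. How high does the saddle point between these ends lie? How far does the quoted number move when the starting point of the count or the level of theory is changed? And where does the step end in energy?

What follows is electronic energy at ωB97M-V/def2-TZVP on geometries from B3LYP-D3(BJ)/def2-SVP in the gas phase wherever nothing else is named, with each barrier counted from the reactant at its lowest located minimum. The calculation finds a barrier above the reactant at its lowest located minimum, in electronic energy at ωB97M-V/def2-TZVP//B3LYP-D3(BJ)/def2-SVP in the gas phase that comes to 37.5 kcal/mol.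

The path also begins at a minimum of its own at the reactant end, and a count can start there. From that starting point the same saddle point has a barrier above the minimum at the reactant end of the path, in electronic energy at ωB97M-V/def2-TZVP//B3LYP-D3(BJ)/def2-SVP in the gas phase that comes to 37.4 kcal/mol.

Next comes the level of theory. Set side by side, the barrier in electronic energy above the reactant at its lowest located minimum in the gas phase, always with the saddle point and the minima on both sides as optimised at B3LYP-D3(BJ)/def2-SVP, comes to 20.3 kcal/mol at B3LYP-D3(BJ)/def2-SVP, 28.7 kcal/mol at PBE0-D3(BJ)/def2-SVP, 30.8 kcal/mol at ωB97X-D/def2-SVP and 37.5 kcal/mol at ωB97M-V/def2-TZVP. Each departure from the level of the geometries can also be read as a shift of its own. For the second level in that line, going from B3LYP-D3(BJ)/def2-SVP to PBE0-D3(BJ)/def2-SVP//B3LYP-D3(BJ)/def2-SVP, in electronic energy in the gas phase, raises the barrier, counted from the reactant at its lowest located minimum, by 8.4 kcal/mol. For the third, going from B3LYP-D3(BJ)/def2-SVP to ωB97X-D/def2-SVP//B3LYP-D3(BJ)/def2-SVP, in electronic energy in the gas phase, raises the barrier, counted from the reactant at its lowest located minimum, by 10.5 kcal/mol.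

What remains is where the step leads, at the product end of the path. The step has a reaction energy between the minima at the two ends of the path, in electronic energy at B3LYP-D3(BJ)/def2-SVP in the gas phase that comes to 11.8 kcal/mol. The step shows a reaction energy between the minima at the two ends of the path, in electronic energy at ωB97M-V/def2-TZVP//B3LYP-D3(BJ)/def2-SVP in the gas phase that comes to 22.7 kcal/mol.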